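Notes on one swap, for later. As drawn: `Cl[C:6]([CH:3]=[CH2:5])=[CH2:9].FC(F)[CH:2]=[O:7]>>FC(F)[C@@H:2]1[CH2:9][C:6](Cl)=[CH:3][CH2:5][O:7]1`. The diene `[CH2:5]=[CH:3][C:6](=[CH2:9])Cl` has its chlorine on C6, and C6 is bonded to C9. Two bonds form, C9-C2 and C5-O7, and they close a ring that holds O7. The aldehyde is `[O:7]=[CH:2]C(F)F` in one member, with a difluoromethyl group on C2, and `[O:7]=[CH:2]c1ccccc1Cl` in the other, with a 2-chlorophenyl group on C2. The varied group sits on an atom that gains a bond. Nothing else differs.

The forecaster reasoned that the barrier would depend chiefly on how electrophilic C2 would be. The forecaster thought the difluoromethyl group would lower the empty carbonyl orbital and make C2 more electrophilic toward C9. The forecaster judged the 2-chlorophenyl group a weaker activator. Its conjugation with the carbonyl was expected to be partly lost as C2 pyramidalized, and that loss was expected to raise the barrier. The ring chlorine was mistakenly thought to be remote from C2, though it sits ortho to the aldehyde group. The forecaster concluded that the difluoromethyl member would have the lower barrier, and it guessed a size for the difference.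

The level is ωB97M-V/def2-TZVP//B3LYP-D3(BJ)/def2-SVP in the gas phase, the energies are given in electronic energy and a barrier is counted from the separated molecules, unless something else is named. The blind forecast that the difluoromethyl member would have the lower barrier holds: the barrier in electronic energy above the separated molecules at ωB97M-V/def2-TZVP//B3LYP-D3(BJ)/def2-SVP in the gas phase for the difluoromethyl member, 18.9 kcal/mol, is lower than that for the 2-chlorophenyl member, 21.3 kcal/mol. In the calculation, the barrier in electronic energy above the separated molecules at ωB97M-V/def2-TZVP//B3LYP-D3(BJ)/def2-SVP in the gas phase of the difluoromethyl member lies 2.4 kcal/mol below that of the 2-chlorophenyl member. On the size of that difference, the blind forecast of 3.0 kcal/mol for the gap by which the difluoromethyl member would lie below the other, both barriers taken in electronic energy above the separated molecules at ωB97M-V/def2-TZVP//B3LYP-D3(BJ)/def2-SVP in the gas phase, came out 0.6 kcal/mol too large, which counts as a hit. Beside these stands a second pair of barriers: the barrier in electronic energy above the separated molecules at B3LYP-D3(BJ)/def2-SVP in the gas phase for the difluoromethyl member, 12.8 kcal/mol, is lower than that for the 2-chlorophenyl member, 15.8 kcal/mol.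

Now the other end of the step. The products are `FC(F)[C@@H:2]1[CH2:9][C:6](Cl)=[CH:3][CH2:5][O:7]1` for the difluoromethyl member and `Cl[C:6]1=[CH:3][CH2:5][O:7][C@@H:2](c2ccccc2Cl)[CH2:9]1` for the 2-chlorophenyl member, each with the new ring and with chlorine still on C6. For these two, the reaction energy in electronic energy between the separate, relaxed molecules of the two sides at ωB97M-V/def2-TZVP//B3LYP-D3(BJ)/def2-SVP in the gas phase for the difluoromethyl member, -34.6 kcal/mol, is lower than that for the 2-chlorophenyl member, -27.6 kcal/mol.

Back to the transition states, one bond at a time. The bond orders are of Wiberg's kind, in the IAO basis and the charges are IAO charges, at B3LYP-D3(BJ)/def2-SVP. C9-C2 comes up next: it ends on C2, the atom that carries the varied group. Side by side, the two members are about the same in the share of its change in bond order that C9-C2 has made, the charge on C9, the charge on C5, the charge on C2 and the charge on O7, all at the transition state. At the transition state of the difluoromethyl member, C9-C2 is further along than C5-O7. C5-O7 joins the carbonyl oxygen to the other end of the diene, and it is the bond left to ask about. Here the two members part: the share of its change in bond order that C5-O7 has made at the transition state of the 2-chlorophenyl member, 42%, is larger than that at the transition state of the difluoromethyl member, 31%.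

And the share of C5-O7: how does it go with the barrier in this pair?

In this pair the lower barrier in electronic energy above the separated molecules at ωB97M-V/def2-TZVP//B3LYP-D3(BJ)/def2-SVP in the gas phase goes with the smaller share of its change in bond order that C5-O7 has made at the transition state.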